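How high is the barrier of the step `CC[N+:9](=[CH2:2])[O-:3].Clc1cccc([C:4]#[CH:6])c1>>CC[N:9]1[CH2:2][C:4](c2cccc(Cl)c2)=[CH:6][O:3]1`, how long are the two forming bonds at its transition state, and where on the path does that transition state stand?

On seeing the structures, the forecaster thought that the two new sigma bonds would appear at once and that the pi systems would simply reorganise. As drawn, from left to right, this step is a 1,3-dipolar cycloaddition of a nitrone to an alkyne. Partner A is `[CH2:2]=[N+:9]([O-:3])CC`, which bears C2, O3 and N9, and partner B is `[CH:6]#[C:4]c1cccc(Cl)c1`, which bears C4 and C6.

C2 is the methylene end of partner A and is double-bonded to N9, which also bears O3 and the ethyl group. N9 carries the formal positive charge and O3 the formal negative one. In partner B, C6 is the terminal carbon of the triple bond and C4 carries the meta-chlorophenyl ring. C2-C4 and O3-C6 form, C2-N9 drops to a single bond, and C4-C6 drops to a double bond. A ring of five atoms closes, made of N9, C2, C4, C6 and O3.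

The forecaster reasoned that the unsubstituted C2 would be quite nucleophilic, which is probably mistaken, as the carbon of a nitrone is its electrophilic end. It thought that the ethyl group on N9 would raise the frontier orbital of the dipole and speed the step. The forecaster judged that the aryl group and its chlorine would lower the acceptor orbital of the alkyne. The forecaster expected this orientation to be the more demanding of the two possible ones, with the aryl group next to the forming C2-C4 bond and the oxygen on the less polarised terminal carbon. The forecaster mistook C2 for the more nucleophilic end, which in a nitrone is the oxygen, and argued that C4 was the better acceptor carbon, though that is probably the terminal C6, and on these premises it expected C2-C4 to lead with O3-C6 lagging behind. The forecaster reasoned that both forming bonds would still be above their final values with the triple bond already bending, and it concluded that the transition state would stand midway along the path.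

Now the calculation. What follows is electronic energy at B3LYP-D3(BJ)/def2-TZVP on geometries from B3LYP-D3(BJ)/def2-SVP in the gas phase, with each barrier counted from the complex of the two partners, wherever nothing else is named. A first figure is a barrier that comes to 8.8 kcal/mol above the separated molecules, in electronic energy at B3LYP-D3(BJ)/def2-SVP in the gas phase. The figure that the question asks for is a barrier that comes to 19.0 kcal/mol above the complex of the two partners, in electronic energy at B3LYP-D3(BJ)/def2-TZVP//B3LYP-D3(BJ)/def2-SVP in the gas phase. The blind forecast of 16.0 kcal/mol for the barrier in electronic energy above the complex of the two partners at B3LYP-D3(BJ)/def2-TZVP//B3LYP-D3(BJ)/def2-SVP in the gas phase proved 3.0 kcal/mol too low.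

The whole step carries a -37.1 kcal/mol reaction energy between the minima at the two ends of the path, in electronic energy at B3LYP-D3(BJ)/def2-TZVP//B3LYP-D3(BJ)/def2-SVP in the gas phase. For the two partners at the saddle point, the electronic distortion energy of partner A at B3LYP-D3(BJ)/def2-SVP in the gas phase, 11.9 kcal/mol, and that of partner B, 11.0 kcal/mol, are about the same. Against that cost stands an electronic interaction energy of -14.0 kcal/mol between the two distorted partners at the transition state at B3LYP-D3(BJ)/def2-SVP in the gas phase. From complex to product, the path has a single stage.

The geometry comes next. The optimised saddle point shows C2-C4 measuring 2.25 Å at the transition state, against C2-C4 measuring 1.51 Å at the product end of the path. The blind forecast of 2.15 Å for C2-C4 at the transition state proved 0.10 Å too short, which counts as a hit. The second new bond appears with O3-C6 measuring 1.98 Å, against O3-C6 measuring 1.35 Å at the product end of the path. On this distance, the blind forecast of 2.35 Å for O3-C6 at the transition state proved 0.37 Å too long.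

What remains is the look of the transition state. By bond order is meant the Wiberg bond order in the IAO basis, by charge the IAO charge, at B3LYP-D3(BJ)/def2-SVP. The two new bonds stand at C2-C4 with a bond order of 0.31 at the transition state and O3-C6 with a bond order of 0.39. The bonds of the old framework stand at C2-N9 with a bond order of 1.42, C4-C6 with a bond order of 2.42 and N9-O3 with a bond order of 1.20. Between the molecules, partner A has given up 0.09 e of charge at the transition state, and partner B has taken up 0.09 e of charge at the transition state. C2-C4 has made 31% of its change in bond order at the transition state, and O3-C6 has made 34% of its change in bond order. O3-C6 and C2-C4 are about equally far along at the transition state, and along the path O3-C6 and C2-C4 change together. The forecaster's guess that C2-C4 would lead does not hold. On average the two forming bonds stand at 32% of their change in bond order at the transition state. The blind forecast that the transition state would be central does not hold: the transition state is early.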